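An acetyl group and a cyano group sit on neighbouring nitrogens of the reactant in `C[C:5](N[N:8](C)[C:1]#N)=[O:3]>>C[C:5]1([O:3][C:1]#N)N[N:8]1C`. What changes in this step is this: a carbon-nitrogen bond forms, a carbon-oxygen bond forms, a carbon-nitrogen bond breaks and a carbon-oxygen double bond becomes a single bond; the class of this step holds steps that start from one molecule, taken from two public data sets and computed anew, that share one pattern of such changes with it. In the steps of one class the same bonds change and the same ones share an atom; the members have at most 9 non-hydrogen atoms.

What does the reactant hold at its reacting atoms? C5 is the carbonyl carbon of the acetyl group: it bears a methyl group, the double bond to O3 and an unlabelled nitrogen that carries one hydrogen. That nitrogen is joined to N8. N8 bears a methyl group and the cyano group, bound through its carbon C1, whose triple bond runs to the terminal nitrogen.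

Which bonds change between the labelled atoms? N8-C1 breaks and C1-O3 forms, which puts the cyano carbon on the carbonyl oxygen. N8-C5 forms, and C5-O3 drops to a single bond. At the saddle point, C5, O3, C1 and N8 form a ring of four atoms.

What is new in the product? A three-membered ring of C5, N8 and the unlabelled nitrogen closes. C5 now bears two ring nitrogens, the methyl group and O3. O3 links C5 to the cyano group, and N8 bears C5 where the cyano group stood.

The two barriers are taken from the minimum at the reactant end of the path; one level serves throughout, B3LYP-D3(BJ)/def2-SVP in the gas phase, for geometries and harmonic frequencies too; in this class one molecule passes through the saddle point. No vibration is ever at rest; what all of them keep at absolute zero is the zero-point energy, and its change enters the barrier. This step's barrier: 80.5 kcal/mol in electronic energy, 79.6 kcal/mol with zero-point energy; the correction is -0.9 kcal/mol. Four in five of 104 counted steps of the class show a correction from -3.2 kcal/mol to -0.8 kcal/mol, median -1.8 kcal/mol; this step's correction lies inside that range. With 1.8 kcal/mol taken off, the electronic barrier met the barrier with zero-point energy within 1.4 kcal/mol in at least four of five counted steps; the same serves for a further step of the class. Tried on this step: 80.5 kcal/mol with 1.8 kcal/mol taken off comes to 78.7 kcal/mol; the calculation gives 79.6 kcal/mol: 0.9 kcal/mol off, inside the margin.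

How often such an estimate holds was counted on some computed cases of the class; for further cases it may hold less often.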